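What sits on the reacting atoms? In the reactant `C=N/[CH:2]=[C:7](\[NH2:8])[CH3:5]`, C7 carries the methyl carbon C5 and the amino nitrogen N8, and it is drawn with a double bond to C2. C2 carries one hydrogen and the nitrogen of the imine group. Nothing in the drawing bears a formal charge.

What has to change? In the product `C=N[CH:2]([C-:7]=[NH2+:8])[CH3:5]` the methyl group stands on C2. C5-C2 forms and C5-C7 breaks. C2 is now a saturated carbon, and C7 keeps only two neighbours, C2 and N8. It is drawn with a negative formal charge, next to a positive one on N8, and C7-N8 rises from a single to a double bond. The three atoms C5, C2 and C7 make up a ring of three at the saddle point.

What would one expect from the structures alone? The forecaster reasoned that a methyl group has no lone pair and no pi system with which to bridge two carbons. It reasoned that no cationic centre is present to drive the shift. The product was thought to be a divalent carbon supported by its amino neighbour, and the forecaster judged that it should still stand well above the reactant in energy. The barrier should then exceed that gap, so the forecaster expected a very high one. The forecaster inferred that the saddle point should look like the product. It pictured the methyl carbon closer to C2 than to C7, and it expected the forming bond to be the one further along.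

Where does the methyl carbon stand at the saddle point? The calculation gives this geometry: C5-C7 at the transition state, 1.92 Å, is shorter than C5-C2, 2.00 Å. The guess that the methyl carbon would stand closer to C2 than to C7 did not hold. For the forming bond, the blind forecast of 1.85 Å for C5-C2 at the transition state came out 0.15 Å too short, which counts as a hit. For the breaking bond, the forecast of 2.05 Å for C5-C7 came out 0.13 Å too long, which counts as a hit.

How far has each bond come? A word on the yardstick: the charges are IAO charges and the bond orders are of Wiberg's kind, in the IAO basis, at B3LYP-D3(BJ)/def2-SVP on the data set's geometries. The calculation gives a bond order of 0.45 for C5-C2 at the transition state and a bond order of 0.49 for C5-C7. In shares of the change, C5-C2 has made 46% of its change in bond order, and C5-C7 has made 54% of its change in bond order. The blind forecast that C5-C2 would be further along than C5-C7 at the transition state is one that the numbers lean against: they put C5-C7 ahead, though not by enough on every measure for a firm call.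

Which side does the saddle point look like? By the calculation, the two forming and breaking bonds have made 50% of their change in bond order on average at the transition state, and the transition state is central. The calculation also gives a synchronicity of 0.92 at the transition state.

What of the two bonds that flank C7? There the calculation gives a bond order of 1.35 for C7-C2 at the transition state and a bond order of 1.30 for C7-N8.

How high is the barrier? For the energies, the level is B3LYP-D3/TZVP in the gas phase and the energies are given in electronic energy, unless something else is named; a barrier is counted from the reactant as the data set optimised it on its own. The energies are the RGD1 data set's own, at B3LYP-D3/TZVP; the set assigned the saddle point to this reaction with a trained classifier and reports no path followed from it at a DFT level; bond orders and charges are ours, at B3LYP-D3(BJ)/def2-SVP on the data set's geometries. The calculation gives an 83.2 kcal/mol barrier in electronic energy at B3LYP-D3/TZVP in the gas phase (above the reactant as the data set optimised it on its own). Against that number, the blind forecast of 75.0 kcal/mol for the barrier in electronic energy at B3LYP-D3/TZVP in the gas phase (above the reactant as the data set optimised it on its own) came out 8.2 kcal/mol too low.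

How do the two sides compare? The calculation gives a reaction energy of 41.4 kcal/mol in electronic energy at B3LYP-D3/TZVP in the gas phase (between the molecules of the two sides, each as the data set optimised it on its own).

And the way back? For the return of the methyl group to C7 the calculation gives a reverse barrier of 41.9 kcal/mol in electronic energy at B3LYP-D3/TZVP in the gas phase (above the product as the data set optimised it on its own).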